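In the step drawn as `C[c:4]1[n:2][cH:9][c:5](O)[nH:6]1>>[H]/[N:6]=[C:5](\O)[C@@H:9]1[N:2]=[C:4]1C`, C4-C9 forms and C4-N6 breaks. The bonds that change in this step: a carbon-carbon bond forms, an aromatic carbon-nitrogen bond breaks, two aromatic carbon-nitrogen bonds become double bonds, an aromatic carbon-carbon bond becomes a single bond and an aromatic carbon-nitrogen bond becomes a single bond; the members of its class, steps that start from one molecule, drawn from two public data sets and recomputed here, share this pattern. Of a structure only the changing bonds, and which of them have an atom in common, decide on membership; 9 non-hydrogen atoms is the largest member's size.

What is the starting molecule? The reactant, `C[c:4]1[n:2][cH:9][c:5](O)[nH:6]1`, is an imidazole: a five-membered aromatic ring of three carbons and two nitrogens. C4 is bonded to both nitrogens, N2 and N6, and bears a methyl group. C9 bears a hydrogen, C5 a hydroxyl group and N6 a hydrogen, while N2 bears no hydrogen.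

Where does the new bond reach? C4 and C9 are both bonded to N2, so C4-C9 closes a ring on that nitrogen. C4-N6 breaks in the same step, which opens the imidazole ring between those two atoms.

What becomes of the other ring bonds? N2-C9 drops to a single bond and C4-N2 rises to a double bond. C9-C5 drops to a single bond and C5-N6 rises to a double bond.

What is new in the product? The product, `[H]/[N:6]=[C:5](\O)[C@@H:9]1[N:2]=[C:4]1C`, is an azirine: a three-membered ring of two carbons and one nitrogen. C5 and N6 now form a hydroxy imine group on C9, outside the new ring. C9, bonded to four different neighbours, is a stereocentre as drawn.

The two barriers are taken from the minimum at the reactant end of the path; one level serves throughout, B3LYP-D3(BJ)/def2-SVP, for geometries and harmonic frequencies too; free energies are for an ideal gas at 1 atm, 298.15 K; in this class one molecule passes through the saddle point. A free energy of activation holds more than the electronic barrier: the changes in zero-point energy and thermal enthalpy, and the entropy change times minus the temperature. This step has an electronic barrier of 93.6 kcal/mol; in free energy it stands at 88.9 kcal/mol: a correction of -4.7 kcal/mol. The entropy term alone comes to -1.4 kcal/mol: a single molecule keeps its translation and nearly all its rotation on the way to the saddle point. 51 steps of the class are counted: their median correction is -4.2 kcal/mol, and four of five run from -5.1 kcal/mol to -3.2 kcal/mol; this step's correction lies inside that range. With only the electronic barrier of a further step in hand: take off 4.2 kcal/mol, keep 1.0 kcal/mol as margin; at least four of five counted steps lay inside. Checked on this step itself: 89.4 kcal/mol from the rule, 88.9 kcal/mol from the calculation, a distance of 0.5 kcal/mol, inside the margin.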